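Bonds to sort out in `C[C:6](C#N)=[N+:5]=[N-:2].C1CC[C:3](=[S:1])CC1>>C[C@@:6]1(C#N)[N:5]=[N:2][C:3]2(CCCCC2)[S:1]1`: C6-S1 and N2-C3 form. Nothing is drawn as breaking outright. S1-C3 drops to a single bond, and C6-N5 drops to a single bond.

Reading the two partners: in the diazo compound, the terminal nitrogen N2 is bonded to N5, and N5 to C6, which also carries a methyl group and a cyano group. In the thiocarbonyl partner, S1 is double-bonded to C3, a member of a six-membered ring of carbons. On the product side, C6 is bonded to S1 and N2 to C3, so a new ring of five atoms closes: S1, C6, N5, N2, C3. C3 belongs to both rings, and C6 keeps its methyl and cyano groups.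

As drawn, from left to right, this step is a 1,3-dipolar cycloaddition of a diazo compound to a thiocarbonyl group.

Questions for these notes: how high is the barrier of this saddle point, counted from where, and in which kind of energy? When the same geometries get other energy methods, what becomes of that number? And where does the step lead?

Convention for everything here: barriers are counted from the separated molecules; unless something else is named they are given in electronic energy, in the gas phase, at ωB97M-V/def2-TZVP//B3LYP-D3(BJ)/def2-SVP. For this saddle point the calculation gives a barrier in electronic energy above the separated molecules at ωB97M-V/def2-TZVP//B3LYP-D3(BJ)/def2-SVP in the gas phase that comes to 7.5 kcal/mol.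

That is one number out of several for one and the same saddle point. Now the energy method changes while the structures stay fixed.

The barrier in electronic energy above the separated molecules in the gas phase, always with the saddle point and the minima on both sides as optimised at B3LYP-D3(BJ)/def2-SVP, comes to 3.7 kcal/mol at B3LYP-D3(BJ)/def2-SVP, 3.9 kcal/mol at B3LYP-D3(BJ)/6-31G(d), 3.0 kcal/mol at PBE0-D3(BJ)/def2-SVP, 9.3 kcal/mol at ωB97X-D/6-311+G(d,p) and 7.5 kcal/mol at ωB97M-V/def2-TZVP.

Shift by shift, the reference stays the method that produced the geometries. I note sizes only; a cause for any of them is a separate question.

First, set against B3LYP-D3(BJ)/def2-SVP, B3LYP-D3(BJ)/6-31G(d)//B3LYP-D3(BJ)/def2-SVP moves the barrier, counted from the separated molecules, by 0.2 kcal/mol, which counts as about the same, both in electronic energy in the gas phase. Second, set against B3LYP-D3(BJ)/def2-SVP, PBE0-D3(BJ)/def2-SVP//B3LYP-D3(BJ)/def2-SVP moves the barrier, counted from the separated molecules, by 0.7 kcal/mol, which counts as about the same, both in electronic energy in the gas phase. Third, set against B3LYP-D3(BJ)/def2-SVP, ωB97X-D/6-311+G(d,p)//B3LYP-D3(BJ)/def2-SVP raises the barrier, counted from the separated molecules, by 5.6 kcal/mol, both in electronic energy in the gas phase.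

Last question: where does the step lead?

The path closes with a reaction energy in electronic energy between the minima at the two ends of the path at B3LYP-D3(BJ)/def2-SVP in the gas phase that comes to -21.1 kcal/mol.

The same two minima have a reaction energy in electronic energy between the minima at the two ends of the path at ωB97M-V/def2-TZVP//B3LYP-D3(BJ)/def2-SVP in the gas phase that comes to -29.8 kcal/mol.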